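`CC(=O)[N-:4][N+:6](C)=[CH2:3].CC(=O)N[CH:9]=[CH2:1]`

Bonds to deal with here: C3-C9, N4-C1, C3-N6 and C9-C1, all labelled in `CC(=O)[N-:4][N+:6](C)=[CH2:3].CC(=O)N[CH:9]=[CH2:1]>>CC(=O)N[C@H:9]1[CH2:3][N:6](C)[N:4](C(C)=O)[CH2:1]1`. As drawn, from left to right, this step is a 1,3-dipolar cycloaddition of an azomethine imine to an alkene. The azomethine imine is `[CH2:3]=[N+:6](C)[N-:4]C(C)=O`, and its three reacting atoms form a chain: C3, N6, N4. N6 is the middle atom, with a methyl group and a formal positive charge, and it is doubly bonded to C3, a methylene end with two hydrogens. N4, the other neighbour of N6, has a formal negative charge and an acetyl group. The alkene is `[CH2:1]=[CH:9]NC(C)=O`, neutral, a vinyl group on the nitrogen of an acetamide. C9 has one hydrogen and that amide nitrogen, which itself has a hydrogen and the acetyl group. C1 is the terminal methylene, with two hydrogens and no substituent. Now the changes, by label. C3-C9 forms, joining the methylene end of the azomethine imine to the substituted alkene carbon. N4-C1 forms, joining the acetylated nitrogen to the terminal alkene carbon. C3-N6 drops to a single bond, and C9-C1 drops to a single bond. Every atom of both molecules stays in the product. What is new in `CC(=O)N[C@H:9]1[CH2:3][N:6](C)[N:4](C(C)=O)[CH2:1]1` is a saturated five-membered ring of C9, C3, N6, N4 and C1, with both formal charges gone. N4 keeps its acetyl group and N6 its methyl group, each now a neutral ring nitrogen, and C9 is a stereocentre, drawn as one configuration. Electronic energies in the gas phase, barriers from the separated molecules; both levels on geometries from B3LYP-D3(BJ)/def2-SVP. +5.3 kcal/mol: by so much this step's barrier moves from B3LYP-D3(BJ)/def2-SVP, 7.9 kcal/mol, to ωB97M-V/def2-TZVP, 13.2 kcal/mol. Among the 95 steps of its class computed alike the median move is +5.7 kcal/mol; between +5.0 kcal/mol and +7.1 kcal/mol lie eight of ten: this step lies inside that span. The barrier at B3LYP-D3(BJ)/def2-SVP with the class's median added came within 1.4 kcal/mol of the barrier at ωB97M-V/def2-TZVP in eight of ten or more of these steps: allow for as much on a next step of the class. Held against this step: the sum, 13.6 kcal/mol, lies 0.4 kcal/mol from the barrier at ωB97M-V/def2-TZVP, 13.2 kcal/mol: inside the allowance.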